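`C[Si:8](C)(C)[C@H:4]1[CH:3]=[CH:2][CH:5]=[C:9]1c1ccco1>>C[Si:8](C)(C)[C@@H:3]1[CH:4]=[C:9](c2ccco2)[CH:5]=[CH:2]1`

`C[Si:8](C)(C)[C@@H:4]1[CH:3]=[CH:2][CH:5]=[C:9]1Cl>>C[Si:8](C)(C)[C@H:3]1[CH:4]=[C:9](Cl)[CH:5]=[CH:2]1`

As drawn, from left to right, either reaction is a [1,5]-sigmatropic shift of a silyl group around a cyclopentadiene ring.

The single change between the two structures is the group on C9: the 2-furyl member carries a 2-furyl group there, joined through the furan carbon next to oxygen, and the chloro member carries a chlorine atom. Each reactant is a cyclopentadiene, a five-membered carbon ring with two double bonds and one saturated carbon, and that saturated carbon bears a trimethylsilyl group and a hydrogen. In the labels of the drawing, the saturated carbon is C4, its silicon is Si8, and its ring neighbours are C3 and C9. The ring runs from C3 through C2 and C5 to C9, with double bonds at C3-C2 and C5-C9. In both reactions Si8-C3 forms and Si8-C4 breaks, so the silyl group passes from C4 to the neighbouring ring carbon C3. In the same step, C4-C9 and C2-C5 each rise to a double bond, while C3-C2 and C5-C9 each drop to a single bond. The varied group stands next to a reacting atom: C9 is bonded to C4, the carbon that loses silicon, and has no bond to C3, the carbon that gains it. Each product is an isomer of its reactant, a cyclopentadiene with the silyl group and a hydrogen on saturated C3 and with the varied group still on C9.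

Every barrier below is an electronic energy in the gas phase; either member's barrier starts from the reactant at its lowest located minimum; which barrier is the lower is said only for gaps over 1.0 kcal/mol; both levels use one set of geometries, optimised at B3LYP-D3(BJ)/def2-SVP. At B3LYP/def2-SVP the calculation gives 14.8 kcal/mol for the 2-furyl member and 16.2 kcal/mol for the chloro member, a gap of 1.4 kcal/mol with the 2-furyl member as the lower. The 2-furyl member's barrier stands at 15.4 kcal/mol and the chloro member's at 15.9 kcal/mol at B3LYP-D3(BJ)/def2-SVP, a gap of 0.5 kcal/mol: too close to call. Between B3LYP/def2-SVP and B3LYP-D3(BJ)/def2-SVP the two barriers move by +0.6 kcal/mol (the 2-furyl member) and -0.3 kcal/mol (the chloro member); the gap between the two, counted as the chloro member's barrier less the 2-furyl member's, changes from +1.4 kcal/mol to +0.5 kcal/mol, by 0.9 kcal/mol. Across 132 counted pairs of 107 reactions in this class, a gap moves by 0.4 kcal/mol in the median where a barrier moves by 0.8 kcal/mol (sizes alone), and by 0.6 kcal/mol or less in eight pairs of ten; counted over the 102 pairs whose gap is called at B3LYP/def2-SVP: the same order at B3LYP-D3(BJ)/def2-SVP in 94, the other order in none, too close to call in 8; this pair is among those counted. For a further pair of this class, the gap at B3LYP/def2-SVP stands for the gap at B3LYP-D3(BJ)/def2-SVP, give or take 0.6 kcal/mol in eight cases of ten; the barriers themselves move at least twice as far: 0.8 kcal/mol in the median against 0.4 kcal/mol; these numbers leave aside how near either level comes to the truth. Worked on this pair: a move of 0.9 kcal/mol, beyond the allowance of 0.6 kcal/mol; and the order that is called at B3LYP/def2-SVP cannot be called at B3LYP-D3(BJ)/def2-SVP.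

How often such an estimate holds was counted on some computed cases of the class; for further cases it may hold less often.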